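`C/[N:8]=[C:7](\C)[O:9][c:1]1ccccc1Br>>C[N:8]([C:7](C)=[O:9])[c:1]1ccccc1Br`

`CCC(=O)c1cccc[c:1]1[O:9]/[C:7](C)=[N:8]/C>>CCC(=O)c1cccc[c:1]1[N:8](C)[C:7](C)=[O:9]`

As drawn, from left to right, either reaction is a Chapman rearrangement.

One thing separates the two starting materials: the bromo member has a bromine atom on the ring where the propanoyl member has a propanoyl group, a three-carbon ketone chain joined to the ring through its carbonyl carbon. Everything else in the two drawings is the same. Each starting material is an aryl imidate, built on a benzene ring whose carbon C1 carries the oxygen O9. O9 is joined to C7, which bears a methyl group and is double-bonded to N8. N8 bears a methyl group of its own.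

The same bonds change in both reactions. C1-N8 forms and C1-O9 breaks, and the aryl ring ends up on nitrogen. O9-C7 rises to a double bond and C7-N8 drops to a single bond.

In both members the changed group stands on the ring carbon directly next to C1. C1 is the ring atom where one bond forms and the other breaks, and the group is one atom away from it. The bromine and the propanoyl group stay in place on the ring, and the ketone carbonyl of the propanoyl member takes no part in the drawn bond changes.

The products are tertiary amides. N8 carries its methyl group, the aryl ring through C1, and the acetyl group built from C7, with O9 as the amide carbonyl oxygen.

Which barrier is the lower is said only for gaps over 1.0 kcal/mol; each structure is the one optimised at B3LYP-D3(BJ)/def2-SVP, whatever the level of its energy; the numbers compared are electronic energies in the gas phase; a barrier means, for both members, the height above the reactant at its lowest located minimum.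

At M06-2X/def2-TZVP the calculation gives 41.9 kcal/mol for the bromo member and 36.6 kcal/mol for the propanoyl member: the two lie 5.3 kcal/mol apart, and the propanoyl member has the lower barrier.

The barriers at ωB97M-V/def2-TZVP are 39.2 kcal/mol for the bromo member and 34.4 kcal/mol for the propanoyl member: the propanoyl member has the lower barrier, by 4.8 kcal/mol.

The change from M06-2X/def2-TZVP to ωB97M-V/def2-TZVP moves the bromo member's barrier by -2.7 kcal/mol and the propanoyl member's by -2.2 kcal/mol; with its sign, as the propanoyl member's barrier less the bromo member's, the gap reads -5.3 kcal/mol and then -4.8 kcal/mol: a move of 0.5 kcal/mol.

For the 178 pairs counted in this class, which 132 reactions make up, the same change of level moves a barrier by 3.0 kcal/mol in the median and a pair's gap by 0.3 kcal/mol, sizes without sign; eight of ten gaps move by 0.5 kcal/mol or less; counted over the 97 pairs whose gap is called at M06-2X/def2-TZVP: the same order at ωB97M-V/def2-TZVP in 88, the other order in none, too close to call in 9; the count takes in this pair too.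

With a further pair of the class in view, take the gap at M06-2X/def2-TZVP as the estimate of the gap at ωB97M-V/def2-TZVP, usually to within 0.5 kcal/mol; a barrier by itself moves by 3.0 kcal/mol in the median, at least twice as far as a gap (0.3 kcal/mol); none of these numbers says how accurate either level is.

This pair's own move of the gap, 0.5 kcal/mol, lies within the 0.5 kcal/mol that covers eight cases of ten; and the order stands: the lower barrier is the propanoyl member's at M06-2X/def2-TZVP and at ωB97M-V/def2-TZVP.

How often such an estimate holds was counted on some computed cases of the class; for further cases it may hold less often.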